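I start with the drawn molecule: `COC(OC)[CH2:9][C:11](C)(C)[N+:8](=[O:1])[O-:6]`. C11 holds the nitro group through N8, and it also holds two methyl groups. It carries no hydrogen of its own. N8 has a formal plus charge, O6 a formal minus charge, and O1 is double bonded to N8. Next to C11 sits the methylene carbon C9. C9 is bonded to a carbon that bears two methoxy groups. So the hydrogens near the nitro group sit in two kinds of place: two on the methylene carbon and six on the methyl groups. One hydrogen moves in each path.

That gives me a fork. One branch is the methylene hydrogen path: `COC(OC)[CH2:9][C:11](C)(C)[N+:8](=[O:1])[O-:6]>>COC(OC)[CH:9]=[C:11](C)C.[N:8](=[O:1])[OH:6]`. Here H9 leaves C9 and lands on O6, and C11-N8 breaks. The other branch is the methyl hydrogen path: `COC(C[C:11](C)([CH3:7])[N+:8](=[O:1])[O-:6])OC>>COC(C[C:11](C)=[CH2:7])OC.[N:8](=[O:1])[OH:6]`. Here C7 is one of the methyl carbons on C11. H7 leaves C7 and lands on O6, and C11-N8 breaks here too. Each path forms one bond and breaks two.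

The carbon skeleton then tells me what is left. On the methylene hydrogen path, C9-C11 rises to a double bond. On the methyl hydrogen path, C7-C11 rises to a double bond. On both, N8-O6 stays a single bond as drawn. The two alkenes are `COC([CH:9]=[C:11](C)C)OC` and `[CH2:7]=[C:11](C)CC(OC)OC`, and the small partner on both sides is `O=NO`. In the methylene case, the new double bond has two methyl groups on C11 and the carbon with the two methoxy groups on C9. In the methyl case, it has a methylene end at C7, and C11 keeps one methyl group and its bond to C9.

What stays open? How far has each bond come at each saddle point? Does the carbon-nitrogen bond stand in front of the hydrogen's two bonds? How high is each barrier? Which path does the calculation favour?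

I need a yardstick for progress. Here the bond orders are of Wiberg's kind, in the IAO basis, at B3LYP-D3(BJ)/def2-SVP.

I follow the methylene hydrogen path to its transition state. H9-O6 stands at 52% of its change in bond order at the transition state of the methylene hydrogen path. H9-C9 stands at 58% of its change in bond order.

Now I walk the methyl hydrogen path, with H7 passing from C7 to O6. H7-O6 stands at 52% of its change in bond order at the transition state of the methyl hydrogen path. H7-C7 stands at 58% of its change in bond order.

Energies come next, and I fix the convention now. The setting, unless another is named: electronic energy, ωB97M-V/def2-TZVP//B3LYP-D3(BJ)/def2-SVP, the gas phase, with a barrier measured from the reactant at its lowest located minimum. Both paths start at the one reactant. Set side by side, going from the methylene hydrogen path to the methyl hydrogen path lowers the barrier in electronic energy above the reactant at its lowest located minimum at ωB97M-V/def2-TZVP//B3LYP-D3(BJ)/def2-SVP in the gas phase by 1.2 kcal/mol, from 47.0 kcal/mol to 45.8 kcal/mol. The verdict I give stands at ωB97M-V/def2-TZVP, and the levels tried divide on it, with only part of them naming this same path. The methyl hydrogen path is favoured over the methylene hydrogen path, of the paths computed.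

What sets the two saddle points apart? I take the shared measures once: the two paths are about the same in the mean share of their change in bond order that the three forming and breaking bonds have made, the share of its change in bond order that C11-N8 has made and the synchronicity, all at the transition state. On their place along the path, the transition state is late in both paths.

Now I turn to the carbon-nitrogen bond and the hydrogen's bonds, one path at a time. At the transition state of the methylene hydrogen path, H9-O6 is less advanced than C11-N8. C11-N8 is further along than H7-O6 at the transition state of the methyl hydrogen path, and at the transition state of the methyl hydrogen path, H7-C7 is less advanced than C11-N8.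

The paths part in the hydrogen they move and in the alkene they leave behind. I compare those two alkenes through the energies of the far side. The reaction energy in electronic energy between the separate, relaxed molecules of the two sides at ωB97M-V/def2-TZVP//B3LYP-D3(BJ)/def2-SVP in the gas phase on the methyl hydrogen path, 24.0 kcal/mol, is higher than that on the methylene hydrogen path, 22.5 kcal/mol.

And the barriers at the level of the geometries? The barrier in electronic energy above the reactant at its lowest located minimum at B3LYP-D3(BJ)/def2-SVP in the gas phase on the methylene hydrogen path, 43.7 kcal/mol, and that on the methyl hydrogen path, 44.1 kcal/mol, are about the same.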